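Two bonds have to form in the step `CC(C)[C:5](C)=[C:8]=O.FC(F)[CH:3]=[O:4]>>CC(C)[C@:5]1(C)[C:8](=O)[O:4][C@H:3]1C(F)F`: C5-C3 and C8-O4. C5-C8 drops to a single bond, and C3-O4 drops to a single bond. In `C[C:5](=[C:8]=O)C(C)C`, C5 carries a methyl group and an isopropyl group, and C8 stands between C5 and the terminal oxygen. In `[O:4]=[CH:3]C(F)F`, C3 is the aldehyde carbon, bearing the difluoromethyl group, and O4 is its oxygen. The product `CC(C)[C@:5]1(C)[C:8](=O)[O:4][C@H:3]1C(F)F` holds a four-membered ring of C5, C8, O4 and C3, with a carbonyl group on C8.

The saddle point of this step and the minima on both sides were optimised at B3LYP-D3(BJ)/def2-SVP, and every other level in this paragraph is a single point on those geometries. Two questions stand open. How high is the barrier to this ring closure, and how far does that number differ from level to level? What reaction energy goes with each barrier?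

Barriers are counted from the separated molecules; unless something else is named they are given in electronic energy, in the gas phase, at B3LYP-D3(BJ)/def2-SVP. The calculation gives an 18.4 kcal/mol barrier in electronic energy above the separated molecules at B3LYP-D3(BJ)/def2-SVP in the gas phase. For the step as a whole it finds a reaction energy of -41.0 kcal/mol in electronic energy between the separate, relaxed molecules of the two sides at B3LYP-D3(BJ)/def2-SVP in the gas phase.

How high is the barrier at the next level? Single points on the same geometries yield a 24.9 kcal/mol barrier in electronic energy above the separated molecules at B3LYP/6-31G(d)//B3LYP-D3(BJ)/def2-SVP in the gas phase. Set against B3LYP-D3(BJ)/def2-SVP, B3LYP/6-31G(d)//B3LYP-D3(BJ)/def2-SVP raises the barrier, counted from the separated molecules, by 6.5 kcal/mol, both in electronic energy in the gas phase. The two sides of the step then stand at a reaction energy of -34.0 kcal/mol in electronic energy between the separate, relaxed molecules of the two sides at B3LYP/6-31G(d)//B3LYP-D3(BJ)/def2-SVP in the gas phase.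

The next level shares its basis set with this one. How high is the barrier there? This single point yields a 17.3 kcal/mol barrier in electronic energy above the separated molecules at B3LYP-D3(BJ)/6-31G(d)//B3LYP-D3(BJ)/def2-SVP in the gas phase. Set against B3LYP-D3(BJ)/def2-SVP, B3LYP-D3(BJ)/6-31G(d)//B3LYP-D3(BJ)/def2-SVP lowers the barrier, counted from the separated molecules, by 1.1 kcal/mol, both in electronic energy in the gas phase. The two sides of the step stand at a reaction energy of -40.9 kcal/mol in electronic energy between the separate, relaxed molecules of the two sides at B3LYP-D3(BJ)/6-31G(d)//B3LYP-D3(BJ)/def2-SVP in the gas phase.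

Two levels remain, and they share one basis set, so another functional can be read at each. The saddle point at ωB97M-V/def2-TZVP lies at a 21.6 kcal/mol barrier in electronic energy above the separated molecules at ωB97M-V/def2-TZVP//B3LYP-D3(BJ)/def2-SVP in the gas phase. Set against B3LYP-D3(BJ)/def2-SVP, ωB97M-V/def2-TZVP//B3LYP-D3(BJ)/def2-SVP raises the barrier, counted from the separated molecules, by 3.1 kcal/mol, both in electronic energy in the gas phase. The whole step comes out with a reaction energy of -40.9 kcal/mol in electronic energy between the separate, relaxed molecules of the two sides at ωB97M-V/def2-TZVP//B3LYP-D3(BJ)/def2-SVP in the gas phase.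

One level remains on the same geometries. Its single points yield a 24.3 kcal/mol barrier in electronic energy above the separated molecules at ωB97X-D/def2-TZVP//B3LYP-D3(BJ)/def2-SVP in the gas phase. The whole step comes out with a reaction energy of -39.8 kcal/mol in electronic energy between the separate, relaxed molecules of the two sides at ωB97X-D/def2-TZVP//B3LYP-D3(BJ)/def2-SVP in the gas phase. Set against B3LYP-D3(BJ)/def2-SVP, ωB97X-D/def2-TZVP//B3LYP-D3(BJ)/def2-SVP raises the barrier, counted from the separated molecules, by 5.9 kcal/mol, both in electronic energy in the gas phase.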